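The problem concerns the reaction `C[C:5]1(O)O[C:4]1(O)[CH3:3].C[CH:9]=[O:8]>>C[CH:9]([OH:8])[C:5](C)(O)O[C:4](O)=[CH2:3]`, in which the substituted oxirane `C[C:5]1(O)O[C:4]1([CH3:3])O` and the aldehyde `C[CH:9]=[O:8]` give a single product, `[CH2:3]=[C:4](O)O[C:5](C)(O)[CH:9](C)[OH:8]`. How high is the barrier, and what are the four distances C5-C9, O8-H3, C5-C4 and C3-H3 at the transition state? On the convention: energies are given in electronic energy at B3LYP-D3/TZVP in the gas phase, unless something else is named, and a barrier is counted from the separate reactants, each as the data set optimised it on its own. Bond orders and charges are ours, at B3LYP-D3(BJ)/def2-SVP on the geometries of the RGD1 data set; the energies are that set's own, at B3LYP-D3/TZVP; the set assigned the saddle point to this reaction with a trained classifier, and it reports no path followed from it at a DFT level.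

The solution begins with the drawn structures. In the reactant, C4 and C5 are the two carbon atoms of a three-membered ring that is closed by an oxygen atom. Each of them bears a hydroxyl group and a methyl group, and C3 is the methyl carbon on C4, with H3 as one of its hydrogens. The aldehyde offers C9 and O8. In the product the ring bond C5-C4 is lost and C3-H3 is lost, while C5-C9 is a new bond and O8-H3 is a new bond. C4-C3 rises to a double bond and C9-O8 drops to a single bond. The ring oxygen stays bonded to both C4 and C5. The reacting atoms H3, C3, C4, C5, C9 and O8 form a ring of six atoms at the transition state.

The question of the height comes next. The forecaster reasoned that a single bond of a ring takes the part that a double bond would have in an ene-type transfer. It reasoned that such a bond should be harder to break, and that the methyl hydrogen should be hard to remove. The forecaster thought that the opening of the small ring and the oxygen atoms on C4 would take something off this cost. For this case the calculation gives a 43.2 kcal/mol barrier in electronic energy at B3LYP-D3/TZVP in the gas phase (above the separate reactants, each as the data set optimised it on its own). On the height: the blind forecast of 44.0 kcal/mol for the barrier in electronic energy at B3LYP-D3/TZVP in the gas phase (above the separate reactants, each as the data set optimised it on its own) came out 0.8 kcal/mol too high, which counts as a hit. The two sides of the reaction differ by a -18.8 kcal/mol reaction energy in electronic energy at B3LYP-D3/TZVP in the gas phase (between the molecules of the two sides, each as the data set optimised it on its own). For the way back the calculation gives a reverse barrier of 62.1 kcal/mol in electronic energy at B3LYP-D3/TZVP in the gas phase (above the product as the data set optimised it on its own).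

The hydrogen is the next matter. The forecaster pictured a cyclic, neutral transfer in which the hydrogen would stand well between its two partners at the saddle point. It reasoned that C3-H3 should be clearly stretched, and that O8-H3 should be the shorter of the two contacts because bonds from oxygen to hydrogen are short by nature. The calculated saddle point shows a C3-H3 distance of 1.12 Å at the transition state and an O8-H3 distance of 1.83 Å. On the breaking bond: the forecast of 1.38 Å for C3-H3 came out 0.26 Å too long. On the forming bond: the forecast of 1.22 Å for O8-H3 came out 0.61 Å too short.

What remains is the carbon skeleton, and here bond orders help; by bond order is meant the Wiberg bond order in the IAO basis, by charge the IAO charge, at B3LYP-D3(BJ)/def2-SVP on the data set's geometries. The saddle point has a C5-C4 distance of 2.07 Å at the transition state and a C5-C9 distance of 2.12 Å. On how far each has come: C5-C4 stands at 75% of its change in bond order, and C5-C9 stands at 46% of its change in bond order. For the two bonds to hydrogen, C3-H3 stands at 16% of its change in bond order, and O8-H3 stands at 11% of its change in bond order. Among the bonds at C5, at the transition state, C5-C4 is further along than C5-C9. Between the two forming bonds, at the transition state, O8-H3 is less advanced than C5-C9. The charges at the atoms of the opened ring bond are given as C4 with a charge of 0.56 e at the transition state and C5 with a charge of 0.20 e. As a whole, on average the four forming and breaking bonds stand at 37% of their change in bond order, and the saddle point is early.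

The answer: a barrier of 43.2 kcal/mol in electronic energy at B3LYP-D3/TZVP in the gas phase (above the separate reactants, each as the data set optimised it on its own); C5-C9 at 2.12 Å and O8-H3 at 1.83 Å and C5-C4 at 2.07 Å and C3-H3 at 1.12 Å at the transition state. A second calculation, at the more reliable ωB97M-V/def2-TZVP//B3LYP-D3(BJ)/def2-SVP and with each molecule at its lowest located minimum, gives this step a forward barrier of 53.9 kcal/mol.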